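Which bonds have to be made and broken here, and between which labelled atoms? You can read that off the reaction as drawn: `Cl[C:5]#[N+:3][N-:4]c1ccccc1.CO[CH:2]=[CH2:6]>>CO[C@@H:2]1[N:4](c2ccccc2)[N:3]=[C:5](Cl)[CH2:6]1`. As drawn, from left to right, this step is a 1,3-dipolar cycloaddition of a nitrile imine to an alkene.

Take the left-hand molecule. Its chain runs from a chlorine on C5 through N3 to N4, and N4 carries a phenyl ring. C5 and N3 share a triple bond. N3 bears the formal positive charge, and N4 bears the formal negative charge. Now look at the partner. It is an alkene with its double bond between C2 and C6. A methoxy group and one hydrogen stand on C2, and C6 is a methylene end with two hydrogens.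

What has to be made? Two bonds: C5-C6 forms, joining the chlorine-bearing carbon to the methylene end, and N4-C2 forms, joining the phenyl-bearing nitrogen to the methoxy-bearing carbon. And what has to be broken? As drawn, no bond is lost outright. The triple bond C5-N3 becomes a double bond, and C6-C2 drops to a single bond.

What do you find in the product? A new ring closes through C2, N4, N3, C5 and C6, and the drawn formal charges are gone. C5 keeps its chlorine. C2 now bears the methoxy group, its hydrogen, N4 and C6, and it is drawn as a stereocentre with one defined configuration. N4 bears the phenyl ring, and C6 is a methylene link in the ring.

On geometries from B3LYP-D3(BJ)/def2-SVP throughout: electronic energies in the gas phase, with barriers from the complex of the two partners. At B3LYP-D3(BJ)/def2-SVP the saddle point lies 1.3 kcal/mol below the separated molecules and above the complex to which they first bind, 6.7 kcal/mol below them: the barriers here count from that complex. One caution: in a basis of this size each partner borrows the other's basis functions once the two are close, which lowers the complex and the transition state by a few kcal/mol against the separated molecules (basis-set superposition). Between B3LYP-D3(BJ)/def2-SVP and B3LYP-D3(BJ)/def2-TZVP this step's barrier moves by +0.9 kcal/mol: from 5.4 kcal/mol to 6.3 kcal/mol. The class's own record, 285 steps computed alike: a median move of +0.7 kcal/mol, eight of ten from +0.1 kcal/mol to +1.5 kcal/mol: this step lies inside that span. For a next step of this class computed alike: add the class's median to the barrier at B3LYP-D3(BJ)/def2-SVP and allow for 0.8 kcal/mol: in eight of ten or more of these steps the sum lay that near the barrier at B3LYP-D3(BJ)/def2-TZVP. For this step too the sum came within the allowance: 6.1 kcal/mol, 0.2 kcal/mol from its barrier at B3LYP-D3(BJ)/def2-TZVP; without the median added the miss is 0.9 kcal/mol; this step is itself among the 285 steps counted.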